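Which bonds have to be made and broken in `Br[C:9]#[N+:1][O-:3].COC[C:2](C(F)F)=[O:7]>>COC[C@@:2]1(C(F)F)[O:3][N:1]=[C:9](Br)[O:7]1`? The step drawn here, read from left to right, is a 1,3-dipolar cycloaddition of a nitrile oxide to a carbonyl group. You need two new bonds: C9-O7 forms and O3-C2 forms. And what is broken? No pair of atoms comes apart here. O7-C2 drops to a single bond, and C9-N1 is drawn triple on the left and double on the right.

Now the molecules. On the left you have `[O-:3][N+:1]#[C:9]Br`, the nitrile oxide: a chain of C9, N1 and O3, with bromine on C9, a formal positive charge on N1 and a formal negative charge on O3. Its partner is the ketone `COC[C:2](=[O:7])C(F)F`, whose carbonyl carbon C2 carries a methoxymethyl group and a difluoromethyl group, with O7 as the carbonyl oxygen. And on the right? You find one molecule, `COC[C@@:2]1(C(F)F)[O:3][N:1]=[C:9](Br)[O:7]1`, with a five-membered ring running C2, O3, N1, C9, O7 and back to C2, and no formal charges anywhere. Which ring atom deserves your attention? Look at C2: it now holds O3 and O7 as well as its two side groups, and it is drawn as a stereocentre of one configuration.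

The comparison is of electronic energies in the gas phase; by reaction energy is meant the difference between the separate, relaxed molecules of the two sides; both levels are run on one set of geometries, from B3LYP-D3(BJ)/def2-SVP. At B3LYP-D3(BJ)/def2-SVP this step's reaction energy is -39.1 kcal/mol; at ωB97M-V/def2-TZVP it is -47.2 kcal/mol: a shift of -8.1 kcal/mol. Within the class, over 73 counted steps, the shift has a median of -7.9 kcal/mol, eight of ten from -9.0 kcal/mol to -6.8 kcal/mol; among those counted, this step lies inside that span. For a further step in this class, the estimate of the reaction energy at ωB97M-V/def2-TZVP is the value at B3LYP-D3(BJ)/def2-SVP less 7.9 kcal/mol, give or take 1.1 kcal/mol, as far as that span reaches from the median; the margin tells how well the one level can stand in for the other in this class, not how accurate either is. Applied to this step, the rule turns -39.1 kcal/mol into -47.0 kcal/mol (less 7.9 kcal/mol), where ωB97M-V/def2-TZVP gives -47.2 kcal/mol, a gap of 0.2 kcal/mol, inside the margin.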